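How far along its path does the saddle point of the step below lie, and does this step go with its class?

Two bonds have to break in `CO[C:7]1=[CH:8][C@H:5]2[O:3][C:1](=O)[C@@H:11]1[C:9](C)=[C:6]2SC>>CO[c:7]1[cH:8][cH:5][c:6](SC)[c:9](C)[cH:11]1.O=[C:1]=[O:3]`: C11-C1 and C5-O3. The step drawn here, read from left to right, is a retro-Diels-Alder loss of carbon dioxide from the bicyclic adduct of a 2-pyrone and an alkyne.

The reactant is a bicycle with two bridgehead carbons, C5 and C11, each carrying one hydrogen. Three bridges of two atoms each join them. One bridge is the lactone link: O3 stands on C5, C1 stands on C11, O3 and C1 are bonded to each other, and C1 also carries a carbonyl oxygen. Another bridge is C8 and C7, joined by a drawn double bond: C8 is bonded to C5 and carries a hydrogen, while C7 is bonded to C11 and carries a methoxy group. The third bridge is C6 and C9, also joined by a drawn double bond: C6 is bonded to C5 and carries a methylthio group, while C9 is bonded to C11 and carries a methyl group. The carbons C5, C8, C7, C11, C9 and C6 therefore make a six-membered ring as drawn, and the lactone bridge spans that ring between C5 and C11.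

Now the surroundings of the breaking bonds. C5, at one end of C5-O3, has the methylthio-bearing C6 and the hydrogen-bearing C8 as carbon neighbours. C11, at one end of C11-C1, stands between the methoxy-bearing C7 and the methyl-bearing C9. C1 and O3 carry no group from the rest of the molecule.

Both bonds break in the same step, and no bond forms between atoms that were not already bonded. The lactone bridge leaves as one molecule: C1, O3 and the carbonyl oxygen make up carbon dioxide, and O3-C1 rises to a double bond. The six ring carbons stay behind as a benzene ring, with the methoxy group on C7, the methylthio group on C6, the methyl group on C9, and hydrogens on C5, C8 and C11. In this product C6 and C7 stand para to each other, and the methyl group sits on the ring carbon between C6 and C11. The two stereocentres of the reactant, C5 and C11, are gone.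

How far a bond has come means the share that it has made of its change in Wiberg bond order between the path's two ends; energies are electronic, at B3LYP-D3(BJ)/def2-SVP, in the gas phase, counted from the minimum at the reactant end of the path. 13.2 kcal/mol is the barrier, -46.9 kcal/mol the reaction energy. At the saddle point C11-C1 measures 1.71 Å (bond order 0.70) and C5-O3 measures 1.96 Å (bond order 0.42). At the saddle point the two breaking bonds have come 38% of their way on the mean; its class, 372 steps computed alike, has a median of 39%, with eight of ten from 36% to 41%: this step lies inside that span. Halved at the median of their reaction energies, -53.4 kcal/mol, these steps show a median of 39% at the saddle points of the more downhill half and of 39% in the other half: within a point of each other: in this class the two halves do not part; this step is of the less downhill half. Three classes, computed alike and ordered by their median reaction energies, each with that median and, behind it, the median of how far the bonds have come at its saddle points: this step's own class, 372 steps: -53.4 kcal/mol, 39%; 168 steps of the kind a [3,3]-sigmatropic rearrangement of an allylic cyanate or thiocyanate to an isocyanate or isothiocyanate: -29.7 kcal/mol, 38%; 237 steps of the kind a loss of carbon dioxide from a 1,3,4-oxathiazol-2-one to a nitrile sulfide: +8.3 kcal/mol, 62%. Of every 100 steps of this step's class 0 have the bond in C11-C1's place further along at the saddle point, 83 the one in C5-O3's place, and in 17 the two are level or no call can be made; in this step C5-O3 is the further along. A next step of this step's class has 3 points to allow for around the class's median: eight of ten or more of its steps keep within that.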